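I start with what is drawn: `COC[N:7]=[N+:8]=[N-:3].Fc1ccccc1[C:6]#[CH:1]>>COC[n:7]1[n:8][n:3][cH:1][c:6]1-c1ccccc1F`. N7 carries the methoxymethyl group. Its methylene sits directly on N7, and its oxygen stands one carbon away from N7. N8 is the middle of the chain and N3 is its bare end. C6 carries the fluorophenyl ring and C1 carries a hydrogen. In the other member the azide is `C[N:7]=[N+:8]=[N-:3]`, with a methyl group on N7. That is the one change. It sits directly on an atom that gains a bond. Two bonds form, N7-C6 and N3-C1. A five-membered ring closes, holding N7, N8, N3, C1 and C6.

I turn to what the forecaster reasoned from these structures. The forecaster reasoned that the ether oxygen would pull density out of the azide by induction. The forecaster assumed that the azide would act through its filled orbital against a slightly electron-poor alkyne. That pull should raise the barrier a little. The forecaster judged the methoxymethyl group to be larger and more flexible than methyl. That size should add a conformational cost at the transition state. The forecaster concluded that the methyl member would have the lower barrier by a margin that it named.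

What follows is electronic energy at ωB97M-V/def2-TZVP on geometries from B3LYP-D3(BJ)/def2-SVP in the gas phase, with each barrier counted from the separated molecules, wherever nothing else is named. The blind forecast that the methyl member would have the lower barrier does not hold: the barrier in electronic energy above the separated molecules at ωB97M-V/def2-TZVP//B3LYP-D3(BJ)/def2-SVP in the gas phase for the methoxymethyl member, 17.4 kcal/mol, is lower than that for the methyl member, 18.8 kcal/mol. In the calculation, the barrier in electronic energy above the separated molecules at ωB97M-V/def2-TZVP//B3LYP-D3(BJ)/def2-SVP in the gas phase of the methoxymethyl member lies 1.4 kcal/mol below that of the methyl member. On the size of the gap, the blind forecast of 1.0 kcal/mol for the gap by which the methyl member would lie below the other, both barriers taken in electronic energy above the separated molecules at ωB97M-V/def2-TZVP//B3LYP-D3(BJ)/def2-SVP in the gas phase, came out 2.4 kcal/mol too large.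

Now I go to the saddle points. The charges are IAO charges and the bond orders are of Wiberg's kind, in the IAO basis, at B3LYP-D3(BJ)/def2-SVP. Where on the path do they sit? The transition state is early in both members. I take the two forming bonds, N7-C6 at the changed nitrogen and then N3-C1. N7-C6 at the transition state of the methyl member, 2.25 Å, is longer than N3-C1, 2.11 Å. I do the same for the methoxymethyl member. N3-C1 at the transition state of the methoxymethyl member, 2.12 Å, is shorter than N7-C6, 2.23 Å. I put the two members side by side. The two members are about the same in the N7-C6 distance, the N3-C1 distance, the charge on N3, the charge on C6 and the charge on C1, all at the transition state.

The changed group stands on N7. The next thing I read is the charge on that atom. The charge on N7 at the transition state of the methyl member, -0.20 e, is more positive than that at the transition state of the methoxymethyl member, -0.24 e.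

Then I go to the end of the step. The reaction energy in electronic energy between the separate, relaxed molecules of the two sides at ωB97M-V/def2-TZVP//B3LYP-D3(BJ)/def2-SVP in the gas phase for the methyl member, -75.5 kcal/mol, and that for the methoxymethyl member, -74.7 kcal/mol, are about the same.

One check remains. The barrier in electronic energy above the separated molecules at B3LYP-D3(BJ)/def2-SVP in the gas phase for the methoxymethyl member, 11.4 kcal/mol, is lower than that for the methyl member, 12.9 kcal/mol.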